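Notes to self, two reactions to keep side by side. The 1,3-dioxolan-2-yl member: `C[C:1]([O:8][C@@H:7](C1OCCO1)[CH:2]=[CH2:6])=[CH2:5]>>C[C:1](=[O:8])[CH2:5][CH2:6]/[CH:2]=[CH:7]\C1OCCO1`. The carbamoyl member: `C[C:1]([O:8][C@@H:7](C(N)=O)[CH:2]=[CH2:6])=[CH2:5]>>C[C:1](=[O:8])[CH2:5][CH2:6]/[CH:2]=[CH:7]\C(N)=O`. The pair shown is made of two reactions of a single class: from left to right as drawn, a Claisen-type [3,3]-sigmatropic rearrangement of an allyl vinyl or allyl aryl ether, sulfide or amine each time.

Both members share everything but one group. Each left-hand side is an allyl vinyl ether: O8 joins C1 to C7, C1 carries a methyl group and a double bond to the methylene end C5, and C7 carries C2, which has a double bond to the methylene end C6. Each right-hand side is a methyl ketone with an open chain running C1, C5, C6, C2, C7. The right-hand side has the new bond C5-C6, and O8-C7 is lost. C1-O8 rises to a double bond and C7-C2 rises to a double bond, while C5-C1 drops to a single bond and C2-C6 drops to a single bond.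

The changed group is the substituent on C7. In the 1,3-dioxolan-2-yl member it is a five-membered ring of three carbons and two oxygens, bonded to C7 through the carbon between the two oxygens. In the carbamoyl member it is a carbonyl carbon bearing an amino group, bonded to C7 through that carbon. On each side the group stands directly on C7, an atom whose bonds change: on the left-hand side C7 also holds O8, and on the right-hand side it is one end of the double bond to C2.

Neither the level nor the medium changes: each number is a reaction energy at B3LYP-D3(BJ)/def2-SVP in the gas phase; either member's reaction energy is a difference between the reactant and the product, each at its lowest located minimum: right-hand side less left-hand side; reaction energies are ranked with their signs, the more negative being the lower, and not ranked at 1.0 kcal/mol or less apart; structures are not part of the comparison: reactants and products are those of B3LYP-D3(BJ)/def2-SVP, and so are the harmonic frequencies; free energy is meant at 298.15 K, with each molecule as an ideal gas at 1 atm. In electronic energy the reaction energy of the 1,3-dioxolan-2-yl member is -18.4 kcal/mol and that of the carbamoyl member -24.4 kcal/mol: a difference of 6.0 kcal/mol, and the carbamoyl member lies lower. The reaction energies in free energy are -19.3 kcal/mol (the 1,3-dioxolan-2-yl member) and -22.8 kcal/mol (the carbamoyl member); the difference comes to 3.5 kcal/mol, and the lower value belongs to the carbamoyl member. The difference, the carbamoyl member's reaction energy less the 1,3-dioxolan-2-yl member's, is what a formal exchange would cost or give: the carbamoyl member's reaction forwards together with the 1,3-dioxolan-2-yl member's backwards. The shifts from electronic energy to free energy are -0.9 kcal/mol (the 1,3-dioxolan-2-yl member) and +1.6 kcal/mol (the carbamoyl member); the difference between the two changes by 2.5 kcal/mol, from -6.0 kcal/mol to -3.5 kcal/mol. In this class, where 1,477 pairs of 1,515 reactions are counted, one reaction energy shifts by 0.7 kcal/mol and a pair's difference by 0.6 kcal/mol (median sizes); in eight pairs out of ten the difference changes by 1.2 kcal/mol at most; ranking is possible in electronic energy for 1,083 pairs: in free energy the ranking comes out the same in 939, opposite in none, too close to call in 144; this pair is part of that count. If a further pair from the class is to be judged, estimate the difference in free energy by the one in electronic energy; eight times out of ten the two lie within 1.2 kcal/mol; of the 1,083 ranked pairs the ranking survives in 939; single reaction energies are shifted more, but less than twice as much: 0.7 kcal/mol against 0.6 kcal/mol in the median; whether the harmonic treatment is right in itself, these counts do not say. Held against that rule, this pair's difference changes by 2.5 kcal/mol, outside the rule's 1.2 kcal/mol; the carbamoyl member stays the lower member, in electronic energy and in free energy.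

How often such an estimate holds was counted on some computed cases of the class; for further cases it may hold less often.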